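`CC(=O)[N-:9][N+:6](C)=[CH2:5].N#C[CH:8]=[CH2:7]`

The acetyl group sits on N9 of `CC(=O)[N-:9][N+:6](C)=[CH2:5]`, the nitrogen with the formal negative charge. Its neighbour N6 has the formal positive charge, a methyl group and a double bond to the methylene end C5. The cyano group sits on C8 of `N#C[CH:8]=[CH2:7]`, and the other alkene carbon, C7, is a methylene end. One molecule stands on the product side, `CC(=O)[N:9]1[N:6](C)[CH2:5][C@@H:8](C#N)[CH2:7]1`. The step drawn here, read from left to right, is a 1,3-dipolar cycloaddition of an azomethine imine to an alkene. Two bonds are new in the product. C5-C8 forms between the methylene end of the dipole and the cyano-bearing carbon of the alkene. N9-C7 forms between the acetyl-bearing nitrogen and the methylene end of the alkene. C5-N6 drops to a single bond, and C8-C7 drops to a single bond. The product is a five-membered ring with two adjacent nitrogens, and neither nitrogen carries a formal charge. N9 is bonded to the acetyl carbon, N6 and C7, and it is the nitrogen of an amide. N6 is bonded to the methyl carbon, N9 and C5. C8 bears a hydrogen, the cyano group, C5 and C7, and the product is drawn with a defined configuration at this carbon.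

The geometries come from B3LYP-D3(BJ)/def2-SVP and stay the same at both levels; electronic energies in the gas phase are used throughout; by reaction energy is meant the difference between the separate, relaxed molecules of the two sides. This step's reaction energy is -38.0 kcal/mol at B3LYP/def2-SVP and -45.8 kcal/mol at B3LYP-D3(BJ)/def2-SVP; the shift is -7.8 kcal/mol. Within the class, over 238 counted steps, the median shift is -8.8 kcal/mol and eight of ten fall between -10.7 kcal/mol and -7.3 kcal/mol; this step is among those counted and lies inside that span. With a further step of this class in hand, the class's rule gives that step's reaction energy at B3LYP-D3(BJ)/def2-SVP as the one at B3LYP/def2-SVP less 8.8 kcal/mol; 1.9 kcal/mol is the margin, that span's farthest reach from its median; it is the shift's spread that the margin measures: how near either level comes to the true value is another matter. Applied to this step, the rule turns -38.0 kcal/mol into -46.8 kcal/mol (less 8.8 kcal/mol), where B3LYP-D3(BJ)/def2-SVP gives -45.8 kcal/mol, 1.0 kcal/mol away, inside the margin.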